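`CC/[C:7](=[C:4](\C)[CH-:10][N+:3](C)=[CH2:1])[CH3:9]`

One bond has to be made, H9-C1, and one has to be broken, H9-C9, in `CC/[C:7](=[C:4](\C)[CH-:10][N+:3](C)=[CH2:1])[CH3:9]>>CC[C:7](/[C:4](C)=[CH:10]\[N:3](C)[CH3:1])=[CH2:9]`. The step drawn here, read from left to right, is a [1,6] shift of hydrogen from a methyl group, cis to the dipole on the far carbon of the vinyl group, to the methylene end of a vinyl azomethine ylide, giving an N-methyl-1-aminodiene.

On the left side, N3 carries a formal plus charge and is double bonded to C1, the methylene end, while C10 carries a formal minus charge. C10 is bonded to C4, and C4 is double bonded to C7. C7 holds an ethyl group and the methyl carbon C9, and C9 holds H9. On the right side the formal charges are gone and C1 has become a methyl group on N3. C9-C7 rises to a double bond, and C4-C10 rises to a double bond. C7-C4 drops to a single bond, and N3-C1 drops to a single bond.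

What does it cost to get H9 across from C9 to C1? When somebody quotes the barrier for this step, which number do they mean, given that one saddle point can be priced in several kinds of energy? And where does the step end up?

For a start, here the level is ωB97M-V/def2-TZVP//B3LYP-D3(BJ)/def2-SVP in the gas phase, energies are told in electronic energy and a barrier is measured from the reactant at its lowest located minimum, save where something else is named. Priced that way, the step has a barrier of 7.0 kcal/mol at ωB97M-V/def2-TZVP//B3LYP-D3(BJ)/def2-SVP in the gas phase, in electronic energy, above the reactant at its lowest located minimum.

Now for the kinds of energy, one at a time. Zero-point energy is the next entry, and with it the step has a barrier of 5.3 kcal/mol at ωB97M-V/def2-TZVP//B3LYP-D3(BJ)/def2-SVP in the gas phase, in electronic energy with zero-point energy, above the reactant at its lowest located minimum. Going from electronic energy to electronic energy with zero-point energy at B3LYP-D3(BJ)/def2-SVP in the gas phase lowers the barrier, counted from the reactant at its lowest located minimum, by 1.7 kcal/mol.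

The enthalpy of activation is the heat content of the saddle point minus that of the reactant, counted with zero-point and thermal energy. Enthalpy is the next entry, and the step has a barrier of 4.5 kcal/mol at ωB97M-V/def2-TZVP//B3LYP-D3(BJ)/def2-SVP in the gas phase, in enthalpy, above the reactant at its lowest located minimum. Going from electronic energy to enthalpy at B3LYP-D3(BJ)/def2-SVP in the gas phase lowers the barrier, counted from the reactant at its lowest located minimum, by 2.5 kcal/mol.

Then comes free energy, the entry I look at when planning a reaction. The harmonic treatment gives a barrier of 6.2 kcal/mol at ωB97M-V/def2-TZVP//B3LYP-D3(BJ)/def2-SVP in the gas phase, in free energy (harmonic, 1 atm), above the reactant at its lowest located minimum. Going from electronic energy to free energy (harmonic, 1 atm) at B3LYP-D3(BJ)/def2-SVP in the gas phase moves the barrier, counted from the reactant at its lowest located minimum, by 0.8 kcal/mol: the two values count as about the same.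

The low modes can be handled another way, and the step then has a barrier of 6.1 kcal/mol at ωB97M-V/def2-TZVP//B3LYP-D3(BJ)/def2-SVP in the gas phase, in free energy (low modes after Grimme, 1 atm), above the reactant at its lowest located minimum. Going from electronic energy to free energy (low modes after Grimme, 1 atm) at B3LYP-D3(BJ)/def2-SVP in the gas phase moves the barrier, counted from the reactant at its lowest located minimum, by 0.9 kcal/mol: the two values count as about the same.

The standard state is the last setting to change. Moved to the molar standard state, the harmonic treatment gives a barrier of 6.2 kcal/mol at ωB97M-V/def2-TZVP//B3LYP-D3(BJ)/def2-SVP in the gas phase, in free energy (harmonic, 1 M), above the reactant at its lowest located minimum. With low modes after Grimme, that standard state gives a barrier of 6.1 kcal/mol at ωB97M-V/def2-TZVP//B3LYP-D3(BJ)/def2-SVP in the gas phase, in free energy (low modes after Grimme, 1 M), above the reactant at its lowest located minimum.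

That leaves the end of the path, with the neutral product. The calculation shows a -21.1 kcal/mol reaction energy at B3LYP-D3(BJ)/def2-SVP in the gas phase, in electronic energy, between the minima at the two ends of the path. The step has a -24.4 kcal/mol reaction energy at ωB97M-V/def2-TZVP//B3LYP-D3(BJ)/def2-SVP in the gas phase, in electronic energy, between the minima at the two ends of the path.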